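`[Rh+2:1]<-1<-2<-3<-4(<-[n:6]5c(-c6[cH:5]cccc6OCC)[nH]c(c6c5n(nc6C)CCC)=O)([O:4]C(=[O:3])C)<-[c]5(C)[c]4(C)[c-]1([c]2([c]53C)C)C`

Begin with the organic partner: a six-membered ring holding two nitrogens and a carbonyl, fused to a five-membered pyrazole ring that carries a propyl and a methyl group, and bound to rhodium Rh1 through the ring nitrogen N6. The carbon beside N6 carries a benzene ring, with an ethoxy group on one side of the link and C5, with its hydrogen H5, on the other. Now look at the step: `[Rh+2:1]<-1<-2<-3<-4(<-[n:6]5c(-c6[cH:5]cccc6OCC)[nH]c(c6c5n(nc6C)CCC)=O)([O:4]C(=[O:3])C)<-[c]5(C)[c]4(C)[c-]1([c]2([c]53C)C)C>>[Rh+2:1]<-1<-2<-3<-4<-5([c:5]6c(c(OCC)ccc6)-c6[nH]c(=O)c7c([n:6]56)n(CCC)nc7C)(<-[c]5([c-]4([c]3([c]1([c]52C)C)C)C)C)<-[O:4]=C(C)[OH:3]`.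

What happens here is a carbon-hydrogen cleavage at rhodium in which a bound carboxylate takes the hydrogen. An arrow marks a ligand atom that lends electrons to the metal, and arrows from neighbouring carbons stand for one side-on hold. The energies and structures were obtained with the neural network potential OrbMol v2. What sits on the metal? At the start Rh1 bears pentamethylcyclopentadienyl and acetate. The whole bears one positive charge, and no counterion was included. Which atoms move? By the drawing, Rh1-C5 and H5-O3 form, and C5-H5 breaks. Follow the new bond and you walk round a five-membered ring through Rh1, C5, two further carbons and N6. This is a single step of the cycle, from a complex treated as already formed.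

The drawing leaves several things open, so ask them in turn. Where does the energy count begin? The barrier starts from the form with one free carboxylate arm, not from the chelate. How far does C5 travel to reach the metal? Rh1-C5 is 2.94 Å in the starting form, 2.24 Å at the top of the barrier and 2.03 Å in the final form. What becomes of the hydrogen on its way across? In the starting form C5-H5 is 1.09 Å, at the top of the barrier 1.30 Å. H5-O3 runs from 1.35 Å at the top of the barrier to 0.98 Å in the final form. And the two atoms already on the metal, how do they respond? At the top of the barrier Rh1-N6 reads 2.15 Å; it is 2.17 Å in the starting form and 2.14 Å in the final form. In the starting form Rh1-O4 is 2.03 Å, at the top of the barrier 2.11 Å, in the final form 2.19 Å. What does the geometry of the transfer look like? The angle C5-H5-O3 measures 163° at the top of the barrier, and the angle O4-Rh1-C5 measures 98° at the top of the barrier. What about the new ring? At the top of the barrier the angle N6-Rh1-C5 is 75°, in the final form 78°.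

Now you can turn to the energies. OrbMol v2 approximates ωB97M-V/def2-TZVPD; a small network trained at that level on similar steps corrected the electronic energies. Keep one caveat in mind: electronic energies contain no zero-point energy, and a hydrogen moves in this step. The measure is gas-phase electronic energy, from the starting minimum. The climb costs a barrier that comes to 6.4 kcal/mol. One starting conformer underlies the barrier. Counted from the start, the final form is 13.3 kcal/mol lower. The final form faces an activation barrier of 19.7 kcal/mol for the way back.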